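Take the groups that sit on the reacting atoms in this reaction, drawn here with its labels: `C/[N+:6]([CH2-:2])=[CH:7]\C#N.CC(=O)[C:1]#[CH:9]>>CC(=O)[C:1]1=[CH:9][CH2:2][N:6](C)[C@@H:7]1C#N`. The step drawn here, read from left to right, is a 1,3-dipolar cycloaddition of an azomethine ylide to an alkyne.

What does the ylide carry? In `C/[N+:6]([CH2-:2])=[CH:7]\C#N` the nitrogen N6 bears a methyl group and a formal positive charge, and it stands between the two carbons that react. One of these, C2, is a methylene end with two hydrogens and a formal negative charge. The other, C7, is doubly bonded to N6 and carries one hydrogen and a cyano group. The two ends of the ylide are therefore different as drawn: C2 has hydrogens alone beyond N6, while C7 has the cyano group.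

And the alkyne? In `CC(=O)[C:1]#[CH:9]` the triple bond runs between C1 and C9. C1 carries an acetyl group, which puts a carbonyl carbon right next to a reacting atom. C9 is the terminal carbon and bears one hydrogen.

Which bonds change? Two bonds form. C7-C1 joins the cyano-bearing carbon of the ylide to the acetyl-bearing carbon of the alkyne, and C2-C9 joins the methylene end to the terminal carbon. C1-C9 drops to a double bond, and N6-C7 drops to a single bond.

What is new in `CC(=O)[C:1]1=[CH:9][CH2:2][N:6](C)[C@@H:7]1C#N`? It has a five-membered ring of C1, C9, C2, N6 and C7, with one double bond in the ring. C7 is now a stereocentre, and N6 is a neutral ring nitrogen with its methyl group, so the formal charges of the ylide are gone.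

Electronic energies in the gas phase, barriers from the complex of the two partners; both levels on geometries from B3LYP-D3(BJ)/def2-SVP. The two molecules first bind to a complex that lies 8.7 kcal/mol below them at B3LYP-D3(BJ)/def2-SVP; the saddle point lies above that complex and 7.0 kcal/mol below the separated molecules: hence the barriers here count from the complex. The depth of the complex is no sharp number here: in a double-zeta basis close partners borrow each other's basis functions, and that lowers both the complex and the transition state by a few kcal/mol against the separated molecules. 1.7 kcal/mol at B3LYP-D3(BJ)/def2-SVP, 3.3 kcal/mol at ωB97M-V/def2-TZVP: this step's barrier moves by +1.6 kcal/mol between the two. The class's own record, 137 steps computed alike: a median move of +1.1 kcal/mol, eight of ten from 0.0 kcal/mol to +1.7 kcal/mol: this step lies inside that span. In eight of ten or more of these steps the class's median, added to the barrier at B3LYP-D3(BJ)/def2-SVP, gave the barrier at ωB97M-V/def2-TZVP to within 1.1 kcal/mol: on a next step of the class computed alike allow for that much. For this step the sum is 2.8 kcal/mol and the barrier at ωB97M-V/def2-TZVP 3.3 kcal/mol: 0.5 kcal/mol apart, within the allowance; without the median added the miss is 1.6 kcal/mol; this step is itself among the 137 steps counted.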